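Look with me at the reaction `O=[C:6](O)[CH:7](O)[C-:9]=[NH2+:5]>>O=[C:6](O)/[C:9]([NH2:5])=[CH:7]\O`: which groups sit on or next to the reacting atoms? You find a carboxylic acid group, a hydroxyl group and a charged carbon-nitrogen end. A carbon-carbon bond forms, a carbon-carbon bond breaks, a carbon-carbon single bond becomes a double bond and a carbon-nitrogen double bond becomes a single bond: this pattern the step shares with the other members of its class, steps that start from one molecule, all from a public data set, all recomputed at one level. Membership goes by the changing bonds and by which of them share an atom, not by what else the molecule bears; the largest member has 9 non-hydrogen atoms. Now take the reactant carbon by carbon. C6 is the carboxylic acid carbon: it holds a doubly bonded oxygen and a hydroxyl group. C7 bears one hydrogen and a second hydroxyl group, and it links C6 to C9. What is on C9? It has a formal negative charge and a double bond to N5, and it carries no hydrogen. N5 bears two hydrogens and the formal positive charge, so the molecule is neutral overall, with its two charges on neighbouring atoms. Which bonds change? C6-C7 breaks and C6-C9 forms. C9-N5 drops to a single bond, and C9-C7 rises to a double bond. What do the reacting atoms look like at the saddle point? C6, C7 and C9 form a three-membered ring there, and N5 lies outside it. And the product? C9 now bears the carboxylic acid group, an amino group and the double bond to C7, and neither formal charge remains. One level throughout, B3LYP-D3(BJ)/def2-SVP, geometries and harmonic frequencies included; 298.15 K, an ideal gas at 1 atm; in this class one molecule passes through the saddle point; each barrier is taken from the minimum at the reactant end of the path. To the electronic barrier are added the changes in zero-point energy and thermal enthalpy and the entropy term, which is minus the temperature times the change in entropy. This step's barrier goes from 26.0 kcal/mol in electronic energy to 24.9 kcal/mol in free energy: by -1.1 kcal/mol. 114 of this class's steps give a median correction of -1.3 kcal/mol; their middle four fifths span -2.2 kcal/mol to -0.5 kcal/mol; the step told here lies inside that range. A margin of 0.9 kcal/mol around the electronic barrier less 1.3 kcal/mol took in at least four in five of these steps: keep it for a further step. The rule's answer for this step is 24.7 kcal/mol, the calculated barrier 24.9 kcal/mol; they part by 0.2 kcal/mol: inside the margin.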